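`C[C:7](=O)[C:4](O)(O)[C:9](O)=[O:2]`

The ring of atoms in which the bonds change, four reacting atoms at the saddle point, is made up of C7, C4, C9 and O2 in this step: `C[C:7](=O)[C:4](O)(O)[C:9](O)=[O:2]>>C[C:7](=O)[O:2][C:9](O)=[C:4](O)O`. Sorted by what happens to the bonds, this step stands with steps that start from one molecule, from two public data sets, recomputed at one level, in which likewise a carbon-oxygen bond forms, a carbon-carbon bond breaks, a carbon-carbon single bond becomes a double bond and a carbon-oxygen double bond becomes a single bond. Membership goes by the changing bonds and by which of them share an atom, not by what else the molecule bears; the largest member has 10 non-hydrogen atoms. The reactant is a carboxylic acid on a chain of four carbons. C9 is the acid carbon, bearing a hydroxyl group and the doubly bonded oxygen O2, and it is bonded to C4. C4 carries two hydroxyl groups and no hydrogen. C7 is a ketone carbon, bonded to C4, to a methyl group and to its own doubly bonded oxygen; with that oxygen and the methyl group it makes up an acetyl group on C4. C7 and O2 are unbonded in the reactant, separated by C4 and C9 along the chain. C7-O2 forms, joining the ketone carbon to the carbonyl oxygen of the acid. C4-C7 breaks, which detaches the acetyl group from C4. C9-O2 drops to a single bond and C4-C9 rises to a double bond. New in the product is an ester linkage at O2, which joins the acetyl group to C9, and a carbon-carbon double bond between C4 and C9. On that double bond C4 bears two hydroxyl groups, and C9 bears one hydroxyl group and O2. One level throughout, B3LYP-D3(BJ)/def2-SVP, geometries and harmonic frequencies included; 298.15 K, an ideal gas at 1 atm; in this class one molecule passes through the saddle point; each barrier is taken from the minimum at the reactant end of the path. To reach a free energy of activation the electronic barrier is corrected for zero-point energy, for thermal enthalpy and, through minus the temperature times its change, for entropy. This step has an electronic barrier of 55.1 kcal/mol; in free energy it stands at 54.8 kcal/mol: a correction of -0.3 kcal/mol. In the 244 steps counted for this class the median correction is -1.8 kcal/mol, four in five from -3.2 kcal/mol to -0.4 kcal/mol; this step's correction lies over that range. An estimate for a further step of the class: its electronic barrier with 1.8 kcal/mol taken off, give or take 1.4 kcal/mol; at least four counted steps in five bear that out. Here: 55.1 kcal/mol less 1.8 kcal/mol leaves 53.3 kcal/mol, against 54.8 kcal/mol computed: 1.5 kcal/mol apart, outside the margin.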